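`CC(=O)[C:4]#[N+:9][O-:8].C[C@H](Br)[CH:1]=[O:6]`

The ring to keep in mind has five atoms, C4, N9, O8, C1 and O6, and it belongs to this reaction: `CC(=O)[C:4]#[N+:9][O-:8].C[C@H](Br)[CH:1]=[O:6]>>CC(=O)[C:4]1=[N:9][O:8][C@H:1]([C@H](C)Br)[O:6]1`. On the left, C4 carries the acetyl group and is triple-bonded to N9, and N9 carries O8, with a formal plus charge on N9 and a formal minus charge on O8. The other partner has C1 double-bonded to O6, and C1 is joined to a carbon bearing bromine and a methyl group. The step drawn here, read from left to right, is a 1,3-dipolar cycloaddition of a nitrile oxide to a carbonyl group. Two bonds form, C4-O6 and O8-C1, and they close the ring. O6-C1 drops to a single bond. In the product, C4 and N9 are joined by a double bond.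

How high is the climb to the saddle point? Which kind of energy is being quoted, and from which starting point is it counted? How far do those choices move the number?

A convention before any number: unless something else is named, an energy here is an electronic energy at ωB97M-V/def2-TZVP on geometries from B3LYP-D3(BJ)/def2-SVP in the gas phase, and a barrier is counted from the separated molecules. Start from the bare number: the calculation gives a barrier in electronic energy above the separated molecules at ωB97M-V/def2-TZVP//B3LYP-D3(BJ)/def2-SVP in the gas phase that comes to 9.7 kcal/mol. Next in line is a barrier in electronic energy with zero-point energy above the separated molecules at ωB97M-V/def2-TZVP//B3LYP-D3(BJ)/def2-SVP in the gas phase that comes to 10.7 kcal/mol. After it comes a barrier in enthalpy above the separated molecules at ωB97M-V/def2-TZVP//B3LYP-D3(BJ)/def2-SVP in the gas phase that comes to 10.1 kcal/mol. The free-energy family opens with a barrier in free energy (harmonic, 1 atm) above the separated molecules at ωB97M-V/def2-TZVP//B3LYP-D3(BJ)/def2-SVP in the gas phase that comes to 23.9 kcal/mol.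

Grimme's treatment of low modes gives each vibration an entropy between that of a harmonic oscillator and that of a free rotor, closer to the rotor the softer the vibration, while zero-point energy and enthalpy stay harmonic. That treatment gives a barrier in free energy (low modes after Grimme, 1 atm) above the separated molecules at ωB97M-V/def2-TZVP//B3LYP-D3(BJ)/def2-SVP in the gas phase that comes to 24.6 kcal/mol. With the standard state changed, the harmonic treatment has a barrier in free energy (harmonic, 1 M) above the separated molecules at ωB97M-V/def2-TZVP//B3LYP-D3(BJ)/def2-SVP in the gas phase that comes to 22.0 kcal/mol. The Grimme treatment there has a barrier in free energy (low modes after Grimme, 1 M) above the separated molecules at ωB97M-V/def2-TZVP//B3LYP-D3(BJ)/def2-SVP in the gas phase that comes to 22.7 kcal/mol.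

So far every barrier starts from the separated molecules. The other starting point is the complex that the two partners form, the minimum at the reactant end of the path. From that complex the calculation has a barrier in electronic energy above the complex of the two partners at ωB97M-V/def2-TZVP//B3LYP-D3(BJ)/def2-SVP in the gas phase that comes to 17.2 kcal/mol. The free-energy counterpart is a barrier in free energy (low modes after Grimme, 1 M) above the complex of the two partners at ωB97M-V/def2-TZVP//B3LYP-D3(BJ)/def2-SVP in the gas phase that comes to 19.6 kcal/mol.

How far apart do the two zeros lie? Counted from the complex of the two partners the barrier in electronic energy at B3LYP-D3(BJ)/def2-SVP in the gas phase is 8.9 kcal/mol higher than counted from the separated molecules. The depth of the complex is no sharp number here: in a double-zeta basis close partners borrow each other's basis functions, and that lowers both the complex and the transition state by a few kcal/mol against the separated molecules.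

The step shows a reaction energy in electronic energy between the minima at the two ends of the path at B3LYP-D3(BJ)/def2-SVP in the gas phase that comes to -22.7 kcal/mol. It also shows a reaction energy in electronic energy between the minima at the two ends of the path at ωB97M-V/def2-TZVP//B3LYP-D3(BJ)/def2-SVP in the gas phase that comes to -31.9 kcal/mol.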